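Read the three-nitrogen molecule `C/[N:3]=[N+:5](\C)[N-:6]C(=O)C(F)F` from end to end. N3 carries a methyl group and is drawn double-bonded to N5. N5 is the central nitrogen, carries the second methyl group and has the formal positive charge. N6 has the formal negative charge and carries the difluoroacetyl group. So the two ends of the chain are N3 and N6, and they bear different groups. The alkyne `FC(F)[C:8]#[CH:1]` has two different ends as well: C8 carries the difluoromethyl group and C1 carries only hydrogen.

Each end of the chain has to find one end of the alkyne, and the product ring holds five atoms: N3, N5, N6, C1 and C8. Two pairings are possible. Path 1 joins N3 to C1 and N6 to C8: `C/[N:3]=[N+:5](\C)[N-:6]C(=O)C(F)F.FC(F)[C:8]#[CH:1]>>C[N:3]1[N:5](C)[N:6](C(=O)C(F)F)[C:8](C(F)F)=[CH:1]1`. Here N3-C1 forms, N6-C8 forms, and the product `C[N:3]1[CH:1]=[C:8](C(F)F)[N:6](C(=O)C(F)F)[N:5]1C` has the difluoromethyl group on the ring carbon beside N6. Path 2 swaps the partners: `C/[N:3]=[N+:5](\C)[N-:6]C(=O)C(F)F.FC(F)[C:8]#[CH:1]>>C[N:3]1[N:5](C)[N:6](C(=O)C(F)F)[CH:1]=[C:8]1C(F)F`. Here N3-C8 forms, N6-C1 forms, and the product `C[N:3]1[C:8](C(F)F)=[CH:1][N:6](C(=O)C(F)F)[N:5]1C` has that group on the ring carbon beside N3. In both, N3-N5 drops to a single bond and C1-C8 drops from a triple to a double bond.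

From the structures alone the forecaster reasoned that N6 was the nucleophilic end of the chain. It reasoned that the formal negative charge sat there. The forecaster thought that the difluoromethyl group would draw electron density from C8. That should leave C1 as the carbon a nucleophile would attack. N6 should then pair with C1 and N3 with C8. The forecaster argued that the sizes of the groups led to the same pairing. Path 1 would force the difluoromethyl-bearing carbon toward the nitrogen with the difluoroacetyl group, and that would bring the two largest substituents side by side. Path 2 would put the difluoromethyl group next to the small methyl group on N3. The forecaster expected that path 2 would have the lower barrier.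

What follows is electronic energy at ωB97M-V/def2-TZVP on geometries from B3LYP-D3(BJ)/def2-SVP in the gas phase wherever nothing else is named, with each barrier counted from the separated molecules. The blind forecast that path 2 would have the lower barrier does not hold: the barrier in electronic energy above the separated molecules at ωB97M-V/def2-TZVP//B3LYP-D3(BJ)/def2-SVP in the gas phase on path 2, 8.6 kcal/mol, and that on path 1, 8.0 kcal/mol, are about the same. Set side by side, the barrier in electronic energy above the separated molecules at ωB97M-V/def2-TZVP//B3LYP-D3(BJ)/def2-SVP in the gas phase of path 1 and that of path 2 lie 0.6 kcal/mol apart, which counts as about the same. Path 1 and path 2 lie too close to name a winner.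

Now the saddle points themselves, each with a ring of five reacting atoms. For these structures, the bond orders are of Wiberg's kind, in the IAO basis, at B3LYP-D3(BJ)/def2-SVP. Take the pairing of N3 with C1 and N6 with C8: N3-C1 has covered 33% of the way to its product bond order at the transition state of path 1, and N6-C8 has covered 26% of the way to its product bond order. Now the crossed pairing, N3 with C8 and N6 with C1: N3-C8 has covered 29% of the way to its product bond order at the transition state of path 2, and N6-C1 has covered 33% of the way to its product bond order. The mean share of their change in bond order that the two forming bonds have made at the transition state of path 2, 31%, and that at the transition state of path 1, 30%, are about the same. Where on the path do these saddle points stand? The transition state is early in both paths. How evenly do the two forming bonds move in each path? The synchronicity at the transition state of path 1, 0.88, is smaller than that at the transition state of path 2, 0.94.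

Then the two ends of the reaction. For the product with the difluoromethyl group on C8 beside N6, the calculation gives a reaction energy on path 1 of -66.7 kcal/mol in electronic energy between the separate, relaxed molecules of the two sides at ωB97M-V/def2-TZVP//B3LYP-D3(BJ)/def2-SVP in the gas phase. The product with C8 beside N3 comes out with a reaction energy on path 2 of -65.7 kcal/mol in electronic energy between the separate, relaxed molecules of the two sides at ωB97M-V/def2-TZVP//B3LYP-D3(BJ)/def2-SVP in the gas phase.

The two saddle points also have a second pair of barriers: the barrier in electronic energy above the separated molecules at B3LYP-D3(BJ)/def2-SVP in the gas phase on path 2, 1.8 kcal/mol, and that on path 1, 1.3 kcal/mol, are about the same.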